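`C[S@+:5]([CH2:7][CH:2]=[CH2:6])[CH-:9]c1ccc([N+](=O)[O-])cc1`

Which bonds change in the step below, and how far apart do its barriers lie at two levels of theory? Sulfur S5 carries a formal positive charge and three carbon groups: a methyl group, the allylic methylene C7, and C9, and it is drawn with a defined configuration. Its neighbour C9 carries a formal negative charge, one hydrogen and a para-nitrophenyl ring. In the allyl chain, C7 is joined to C2, and C2 is double-bonded to the terminal methylene C6. The step as drawn is `C[S@+:5]([CH2:7][CH:2]=[CH2:6])[CH-:9]c1ccc([N+](=O)[O-])cc1>>C[S:5][C@H:9](c1ccc([N+](=O)[O-])cc1)[CH2:6][CH:2]=[CH2:7]`. The step drawn here, read from left to right, is a [2,3]-sigmatropic rearrangement of an allylic sulfonium or ammonium ylide.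

The reacting atoms form a chain running C9, S5, C7, C2, C6, and its two ends, C9 and C6, are the atoms that join. The new bond C6-C9 links the terminal methylene of the allyl chain to the negatively charged carbon. C7-S5 breaks, which detaches the allyl chain from sulfur. C2-C7 rises to a double bond, and C6-C2 drops to a single bond. What is new in the product is a neutral thioether with no formal charge left on S5 or C9: S5 now bears the methyl group and C9 alone, C9 is a stereocentre bearing hydrogen, the para-nitrophenyl ring, S5 and C6, and C7 is the terminal methylene of the alkene.

Both barriers are electronic energies in the gas phase, counted from the reactant at its lowest located minimum, on geometries from B3LYP-D3(BJ)/def2-SVP. +0.8 kcal/mol: by so much this step's barrier moves from M06-2X/def2-TZVP, 5.8 kcal/mol, to ωB97M-V/def2-TZVP, 6.6 kcal/mol. The class's own record, 67 steps computed alike: a median move of +0.9 kcal/mol, eight of ten from +0.5 kcal/mol to +1.5 kcal/mol: this step lies inside that span. The class's median added to the barrier at M06-2X/def2-TZVP estimates the barrier at ωB97M-V/def2-TZVP for a next step computed alike, 0.6 kcal/mol being the allowance: eight of ten or more of the counted steps lay inside. This step's own barriers, 5.8 kcal/mol at M06-2X/def2-TZVP and 6.6 kcal/mol at ωB97M-V/def2-TZVP, differ by 0.8 kcal/mol; once the median is added the distance is 0.1 kcal/mol (the sum: 6.7 kcal/mol): within the allowance. This step belongs to the 67 steps counted.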